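`CCC[C:1]#[N+:3][S-:8].FC(F)(F)[C:5]#[CH:6]>>CCC[c:1]1[n:3][s:8][cH:6][c:5]1C(F)(F)F`

`CCC[C:1]#[N+:3][S-:8].FC(F)[C:5]#[CH:6]>>CCC[c:1]1[n:3][s:8][cH:6][c:5]1C(F)F`

The two reactions shown share their class: either one, taken from left to right as drawn, is a 1,3-dipolar cycloaddition of a nitrile sulfide to an alkyne.

Both reactions start from the same nitrile sulfide: a propyl chain on C1, then the line C1, N3, S8, with a formal plus on N3 and a formal minus on S8. Its partner in each case is a terminal alkyne, with C5 triple-bonded to C6 and a hydrogen on C6. The one change between the two reactions is the group on C5: the trifluoromethyl member has three fluorines on that group's carbon, the difluoromethyl member two fluorines and a hydrogen.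

The right-hand side of each reaction is a single molecule with a five-membered ring and no formal charges. Round that ring the atoms run C1, N3, S8, C6, C5. The right-hand side has two bonds that the left-hand side lacks: C1-C5 and S8-C6. Gone are the triple bonds C1-N3 and C5-C6; each of these atom pairs stays joined, now by a ring bond. The changed group sits on C5 on both sides, directly on an atom whose bonds change: on the inner alkyne carbon at the left, and on the ring carbon between C1 and C6 at the right.

Right-hand side less left-hand side, taken between the separate, relaxed molecules of the two sides: that is either member's reaction energy; which member has the lower, that is the more negative, reaction energy is said only for differences above 1.0 kcal/mol; what is compared throughout is the electronic reaction energy in the gas phase; structures are not part of the comparison: reactants and products are those optimised at B3LYP-D3(BJ)/def2-SVP for both levels.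

The reaction energies at M06-2X/def2-TZVP are -85.9 kcal/mol (the trifluoromethyl member) and -83.4 kcal/mol (the difluoromethyl member): a difference of 2.5 kcal/mol, and the trifluoromethyl member lies lower.

Taken at ωB97M-V/def2-TZVP, the reaction energy is -92.0 kcal/mol in the trifluoromethyl member's case and -89.7 kcal/mol in the difluoromethyl member's, so that the trifluoromethyl member lies 2.3 kcal/mol lower.

The difluoromethyl member's reaction energy less the trifluoromethyl member's equals the energy of an exchange on paper, in which the difluoromethyl member's reaction runs forwards and the trifluoromethyl member's backwards.

Between M06-2X/def2-TZVP and ωB97M-V/def2-TZVP the shifts in reaction energy are -6.1 kcal/mol for the trifluoromethyl member, -6.3 kcal/mol for the difluoromethyl member; that takes the difference from +2.5 kcal/mol to +2.3 kcal/mol: a change of 0.2 kcal/mol.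

The count for this class covers 363 pairs built from 281 reactions: signs aside, the median is 7.0 kcal/mol for a reaction energy's shift and 0.2 kcal/mol for a difference's change, and 0.6 kcal/mol bounds the change in eight pairs out of ten; ranking is possible at M06-2X/def2-TZVP for 195 pairs: at ωB97M-V/def2-TZVP the ranking comes out the same in 185, opposite in none, too close to call in 10; that count includes this pair.

For one more pair from the class, estimate the difference at ωB97M-V/def2-TZVP by the one at M06-2X/def2-TZVP; eight times out of ten the two lie within 0.6 kcal/mol; of the 195 ranked pairs the ranking survives in 185; one reaction energy alone shifts by 7.0 kcal/mol in the median, at least double the 0.2 kcal/mol of a difference; agreement between the two settings is counted; the accuracy of either level is a separate matter.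

This pair: a change of 0.2 kcal/mol in the difference, within the 0.6 kcal/mol that covers eight pairs in ten; the ranking is the same both times: the trifluoromethyl member lies lower at M06-2X/def2-TZVP and at ωB97M-V/def2-TZVP.

How often such an estimate holds was counted on some computed cases of the class; for further cases it may hold less often.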